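Which bonds have to be made and which have to go in `Cl[C:7]#[N+:9][N-:1]c1ccccc1.NC(=O)[CH:3]=[CH2:2]>>NC(=O)[C@@H:3]1[N:1](c2ccccc2)[N:9]=[C:7](Cl)[CH2:2]1`, and what stands at the reacting atoms?

Two bonds have to be made, C7-C2 and N1-C3, and the drawing breaks none outright.

The step drawn here, read from left to right, is a 1,3-dipolar cycloaddition of a nitrile imine to an alkene.

Take the left side first, with the nitrile imine. C7 carries a chlorine atom and is joined by a triple bond to N9. N9 bears a positive formal charge and is bonded to N1, which bears a negative formal charge and carries a phenyl group. The reacting ends of this molecule are C7 and N1, with N9 between them.

The alkene partner has a double bond between C2 and C3. C2 is a methylene end with two hydrogens. C3 has one hydrogen and carries an amide group, bonded through the carbonyl carbon, and that carbon also bears an amino group.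

Now the right side, which is one neutral molecule. It contains a five-membered ring. The ring runs through N1, N9, C7, C2 and C3 in that order. The C2-C3 bond drops to a single bond. C7 and N9 are now joined by a double bond, and both nitrogens are drawn without a formal charge. N1 has three neighbours: N9, C3 and the phenyl group. C7 has chlorine, N9 and C2 as its neighbours. C3 has four different neighbours, namely N1, C2, the amide carbon and a hydrogen, and it is drawn as a stereocentre.

The two levels differ in how the energy is computed, not in the structures: the geometries are those of B3LYP-D3(BJ)/def2-SVP; reaction energies are differences between the separate, relaxed molecules of the two sides; electronic energies in the gas phase are used throughout.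

From B3LYP/def2-SVP to B3LYP-D3(BJ)/def2-SVP this step's reaction energy goes from -62.9 kcal/mol to -72.1 kcal/mol; that is a shift of -9.2 kcal/mol.

Among the 323 steps counted for this class, the shift has a median of -7.1 kcal/mol, eight of ten from -9.2 kcal/mol to -5.6 kcal/mol; this step is among those counted and lies at the lower end of that span.

Given a further step of the class, its reaction energy at B3LYP/def2-SVP less 7.1 kcal/mol stands for the one at B3LYP-D3(BJ)/def2-SVP; 2.1 kcal/mol is the margin, as far as that span reaches from the median; what the margin covers is the shift's spread among the counted steps, not the error of either level.

This step by the rule: -62.9 kcal/mol less 7.1 kcal/mol comes to -70.0 kcal/mol; the calculation at B3LYP-D3(BJ)/def2-SVP has -72.1 kcal/mol; the two values lie 2.1 kcal/mol apart, inside the margin.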